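The bonds to make and break can be read straight off `F[C:6](=[CH2:5])/[CH:7]=[C:4](/F)[CH3:8]>>F/[C:6]([CH3:5])=[CH:7]/[C:4](F)=[CH2:8]`: H8-C5 forms and H8-C8 breaks. One hydrogen has to pass from the methyl carbon C8 to the methylene end C5, and those two atoms are the ends of a chain of five carbons: C8, C4, C7, C6, C5. C4 and C6 each carry a fluorine, and C7 sits between them with its one hydrogen. The double bonds have to move as well. C4-C7 drops to a single bond and C6-C5 drops to a single bond, while C8-C4 rises to a double bond and C7-C6 rises to a double bond. In the product, C5 is the methyl carbon and C8 the methylene end. The step drawn here, read from left to right, is a [1,5]-sigmatropic hydrogen shift. The molecules on the two sides of this step are the same, though atoms have changed places: the step is degenerate.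

A chemist looking at this step asks for the barrier, and a barrier from a calculation always belongs to a level. The saddle point and the minima on both sides were optimised at B3LYP-D3(BJ)/def2-SVP, and each of the other levels is a single point on those structures. How high is the barrier to this hydrogen move? How far does the number differ from level to level? And what happens to the reaction energy? Unless the sentence names something else, read every energy as electronic energy at B3LYP-D3(BJ)/def2-SVP in the gas phase and every barrier as measured from the reactant at its lowest located minimum.

Take a change of basis set alone to begin with. From B3LYP-D3(BJ)/def2-SVP to B3LYP-D3(BJ)/def2-TZVP//B3LYP-D3(BJ)/def2-SVP the barrier, counted from the reactant at its lowest located minimum, moves by 0.8 kcal/mol: the two values count as about the same; both barriers are in electronic energy in the gas phase. Next come the two levels with another functional. For the one that keeps the basis set of the geometry, from B3LYP-D3(BJ)/def2-SVP to ωB97X-D/def2-SVP//B3LYP-D3(BJ)/def2-SVP the barrier, counted from the reactant at its lowest located minimum, rises by 1.2 kcal/mol; both barriers are in electronic energy in the gas phase. For the one that swaps the basis set too, from B3LYP-D3(BJ)/def2-SVP to ωB97X-D/6-311+G(d,p)//B3LYP-D3(BJ)/def2-SVP the barrier, counted from the reactant at its lowest located minimum, rises by 1.8 kcal/mol; both barriers are in electronic energy in the gas phase.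

Now the barriers themselves, in the same order. For the hydrogen's passage from C8 to C5, the starting value is a barrier of 37.2 kcal/mol at B3LYP-D3(BJ)/def2-SVP in the gas phase, in electronic energy, above the reactant at its lowest located minimum. The single point with the new basis set gives a barrier of 38.0 kcal/mol at B3LYP-D3(BJ)/def2-TZVP//B3LYP-D3(BJ)/def2-SVP in the gas phase, in electronic energy, above the reactant at its lowest located minimum. The calculation with the other functional and the basis set of the geometry comes out at a barrier of 38.4 kcal/mol at ωB97X-D/def2-SVP//B3LYP-D3(BJ)/def2-SVP in the gas phase, in electronic energy, above the reactant at its lowest located minimum. The remaining single point gives a barrier of 39.0 kcal/mol at ωB97X-D/6-311+G(d,p)//B3LYP-D3(BJ)/def2-SVP in the gas phase, in electronic energy, above the reactant at its lowest located minimum.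

The reaction energies come in the same order of levels. The starting value is a 0.0 kcal/mol reaction energy at B3LYP-D3(BJ)/def2-SVP in the gas phase, in electronic energy, between the reactant and the product, each at its lowest located minimum. The new basis set gives a 0.0 kcal/mol reaction energy at B3LYP-D3(BJ)/def2-TZVP//B3LYP-D3(BJ)/def2-SVP in the gas phase, in electronic energy, between the reactant and the product, each at its lowest located minimum. The other functional with the basis set of the geometry gives a 0.0 kcal/mol reaction energy at ωB97X-D/def2-SVP//B3LYP-D3(BJ)/def2-SVP in the gas phase, in electronic energy, between the reactant and the product, each at its lowest located minimum. The remaining single point gives a 0.0 kcal/mol reaction energy at ωB97X-D/6-311+G(d,p)//B3LYP-D3(BJ)/def2-SVP in the gas phase, in electronic energy, between the reactant and the product, each at its lowest located minimum.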